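`Br[C:3]([CH:1]=[CH2:5])=[CH2:7].C/[N:8]=[CH:2]/c1ccccc1Cl`

A ring of six reacting atoms, C5, C1, C3, C7, N8 and C2, stands at the exo saddle point of `Br[C:3]([CH:1]=[CH2:5])=[CH2:7].C/[N:8]=[CH:2]/c1ccccc1Cl>>C[N:8]1[CH2:7][C:3](Br)=[CH:1][CH2:5][C@H:2]1c1ccccc1Cl`. On the left, the diene `[CH2:5]=[CH:1][C:3](=[CH2:7])Br` carries bromine on C3 and holds the double bonds C3-C7 and C1-C5, linked through C1-C3. Its counterpart `C/[N:8]=[CH:2]/c1ccccc1Cl` has a methyl group on N8, an ortho-chlorophenyl group on C2, and a double bond between these two atoms. Two bonds form: C5-C2 and C7-N8. C1-C3 rises to a double bond. C5-C1, C3-C7 and C2-N8 each drop to a single bond. The product `C[N:8]1[CH2:7][C:3](Br)=[CH:1][CH2:5][C@H:2]1c1ccccc1Cl` is a six-membered ring that keeps bromine on C3.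

The step drawn here, read from left to right, is a hetero-Diels-Alder reaction of a diene with a heterodienophile.

The saddle point and the minima on both sides were optimised at B3LYP-D3(BJ)/def2-SVP, and every other level here is a single point on those structures. How high is the barrier at each level? How far apart do the numbers lie?

For what comes next, energies are given in electronic energy at B3LYP-D3(BJ)/def2-SVP in the gas phase and a barrier is counted from the separated molecules, unless something else is named. On the structures as optimised, the calculation finds a barrier of 12.7 kcal/mol in electronic energy above the separated molecules at B3LYP-D3(BJ)/def2-SVP in the gas phase. The first single-point level yields a barrier of 18.9 kcal/mol in electronic energy above the separated molecules at M06-2X/def2-TZVP//B3LYP-D3(BJ)/def2-SVP in the gas phase. The second single-point level yields a barrier of 20.5 kcal/mol in electronic energy above the separated molecules at ωB97X-D/def2-TZVP//B3LYP-D3(BJ)/def2-SVP in the gas phase.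

What does each level give for the whole step, from the separate molecules to the ring? The level of the geometry assigns the step a -32.2 kcal/mol reaction energy in electronic energy between the separate, relaxed molecules of the two sides at B3LYP-D3(BJ)/def2-SVP in the gas phase. The first single-point level assigns it a -32.2 kcal/mol reaction energy in electronic energy between the separate, relaxed molecules of the two sides at M06-2X/def2-TZVP//B3LYP-D3(BJ)/def2-SVP in the gas phase. The second one assigns it a -33.3 kcal/mol reaction energy in electronic energy between the separate, relaxed molecules of the two sides at ωB97X-D/def2-TZVP//B3LYP-D3(BJ)/def2-SVP in the gas phase.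

Each single-point barrier can now be set against the barrier at the level of the geometry, in the same sequence. From B3LYP-D3(BJ)/def2-SVP to M06-2X/def2-TZVP//B3LYP-D3(BJ)/def2-SVP the barrier, counted from the separated molecules, rises by 6.2 kcal/mol; both barriers are in electronic energy in the gas phase. For the remaining level, from B3LYP-D3(BJ)/def2-SVP to ωB97X-D/def2-TZVP//B3LYP-D3(BJ)/def2-SVP the barrier, counted from the separated molecules, rises by 7.8 kcal/mol; both barriers are in electronic energy in the gas phase.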